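Start from the drawing, `C/[CH:2]=[CH:6]/[CH:4]=[CH:9]/Cl.N#Cc1cccc([CH:8]=[O:5])c1>>C[C@H:2]1[CH:6]=[CH:4][C@@H:9](Cl)[O:5][C@@H:8]1c1cccc(C#N)c1`: the methyl group sits on C2, the chlorine on C9, and C8 carries a hydrogen and a benzene ring with a cyano group in the meta position, with O5 double-bonded to C8. As drawn, from left to right, this step is a hetero-Diels-Alder reaction of a diene with a heterodienophile. C2-C8 and C9-O5 form. C8-O5 drops to a single bond, C2-C6 and C4-C9 drop to single bonds, and C6-C4 rises to a double bond. The product ring has six atoms, O5 among them.

How hard should this be from the structures alone? The forecaster reasoned that the cyano group would lower the aldehyde's empty orbital and make C8 a better electrophile. The chlorine on C9 was expected to cost energy by withdrawing electron density from the diene. The forecaster argued that a carbonyl partner would be poorer than an alkene because its carbon-oxygen pi bond would be strong. The new carbon-oxygen sigma bond was expected to pay back less than a carbon-carbon bond would. For the energy of the whole step, the forecaster reasoned that two pi bonds would become two sigma bonds. Lost conjugation between the aldehyde and the aromatic ring should offset part of that gain. The forecaster assumed that chlorine and oxygen sharing C9 would add some stabilisation to the product.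

Now the numbers. From here on, energies are given in electronic energy at ωB97M-V/def2-TZVP//B3LYP-D3(BJ)/def2-SVP in the gas phase and a barrier is counted from the separated molecules, unless something else is named. The transition state computed for this step is the exo one; the endo one lies lower in energy. The calculation arrives at a barrier of 26.0 kcal/mol above the separated molecules, in electronic energy at ωB97M-V/def2-TZVP//B3LYP-D3(BJ)/def2-SVP in the gas phase. On the height of the climb, the blind forecast of 27.0 kcal/mol for the barrier in electronic energy above the separated molecules at ωB97M-V/def2-TZVP//B3LYP-D3(BJ)/def2-SVP in the gas phase was 1.0 kcal/mol too high, which counts as a hit.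

Next, the kind of energy. Zero-point energy is the first correction, and the saddle point then has a barrier of 27.7 kcal/mol above the separated molecules, in electronic energy with zero-point energy at ωB97M-V/def2-TZVP//B3LYP-D3(BJ)/def2-SVP in the gas phase. Enthalpy comes with a barrier of 26.9 kcal/mol above the separated molecules, in enthalpy at ωB97M-V/def2-TZVP//B3LYP-D3(BJ)/def2-SVP in the gas phase. Free energy brings a barrier of 41.3 kcal/mol above the separated molecules, in free energy (harmonic, 1 atm) at ωB97M-V/def2-TZVP//B3LYP-D3(BJ)/def2-SVP in the gas phase. The low-mode treatment after Grimme gives each vibration an entropy between that of a harmonic oscillator and that of a free rotor, closer to the rotor the softer the vibration, while zero-point energy and enthalpy stay harmonic. With that treatment the saddle point has a barrier of 42.4 kcal/mol above the separated molecules, in free energy (low modes after Grimme, 1 atm) at ωB97M-V/def2-TZVP//B3LYP-D3(BJ)/def2-SVP in the gas phase. Changing the standard state yields a barrier of 39.4 kcal/mol above the separated molecules, in free energy (harmonic, 1 M) at ωB97M-V/def2-TZVP//B3LYP-D3(BJ)/def2-SVP in the gas phase. The low-mode version on that standard state is a barrier of 40.5 kcal/mol above the separated molecules, in free energy (low modes after Grimme, 1 M) at ωB97M-V/def2-TZVP//B3LYP-D3(BJ)/def2-SVP in the gas phase.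

Then the level of theory: one set of structures, the saddle point and the minima on both sides as optimised at B3LYP-D3(BJ)/def2-SVP, gives a barrier in electronic energy above the separated molecules in the gas phase of 21.2 kcal/mol at B3LYP-D3(BJ)/def2-SVP, 24.6 kcal/mol at B3LYP-D3(BJ)/def2-TZVP, 24.3 kcal/mol at M06-2X/6-311+G(d,p), 26.3 kcal/mol at ωB97X-D/6-311+G(d,p) and 26.0 kcal/mol at ωB97M-V/def2-TZVP. Measured from the geometry's own level, in electronic energy in the gas phase, the change from B3LYP-D3(BJ)/def2-SVP to B3LYP-D3(BJ)/def2-TZVP//B3LYP-D3(BJ)/def2-SVP raises the barrier, counted from the separated molecules, by 3.4 kcal/mol. Likewise, in electronic energy in the gas phase, the change from B3LYP-D3(BJ)/def2-SVP to M06-2X/6-311+G(d,p)//B3LYP-D3(BJ)/def2-SVP raises the barrier, counted from the separated molecules, by 3.1 kcal/mol. And in electronic energy in the gas phase, the change from B3LYP-D3(BJ)/def2-SVP to ωB97X-D/6-311+G(d,p)//B3LYP-D3(BJ)/def2-SVP raises the barrier, counted from the separated molecules, by 5.1 kcal/mol.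

Last, where the step leads. The path ends at a reaction energy of -24.9 kcal/mol between the minima at the two ends of the path, in electronic energy at ωB97M-V/def2-TZVP//B3LYP-D3(BJ)/def2-SVP in the gas phase. The geometry's own level has a reaction energy of -20.9 kcal/mol between the minima at the two ends of the path, in electronic energy at B3LYP-D3(BJ)/def2-SVP in the gas phase. The separated species show a reaction energy of -28.8 kcal/mol between the separate, relaxed molecules of the two sides, in electronic energy at ωB97M-V/def2-TZVP//B3LYP-D3(BJ)/def2-SVP in the gas phase. As for the energy of the whole step, the blind forecast of -15.0 kcal/mol for the reaction energy in electronic energy between the separate, relaxed molecules of the two sides at ωB97M-V/def2-TZVP//B3LYP-D3(BJ)/def2-SVP in the gas phase was 13.8 kcal/mol too high.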